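Start with what the drawings show. Each of `Fc1ccccc1[C:8]1=[CH:3][CH2:1][CH2:9]1` and `N#Cc1cccc([C:8]2=[CH:3][CH2:1][CH2:9]2)c1` has a four-membered ring with one double bond. An aryl group sits on C8, one end of that double bond, and C8 is bonded to C9, one end of the bond that must break. The ring opens to the dienes `[CH2:1]=[CH:3][C:8](=[CH2:9])c1ccccc1F` and `[CH2:1]=[CH:3][C:8](=[CH2:9])c1cccc(C#N)c1`. C1-C9 breaks, C3-C8 drops to a single bond, C1-C3 rises to a double bond and C8-C9 rises to a double bond.

What is changed lies further off, on the aryl ring. The 2-fluorophenyl member has a fluorine ortho to the ring's link with C8, and the 3-cyanophenyl member has a cyano group meta to that link.

What should so remote a change do? The forecaster reasoned that the aryl group would act on the barrier only indirectly, through conjugation with the reorganising alkene. The forecaster judged the transition state not strongly polarized, and it reasoned that the cyano group would shift the barrier only marginally. The ortho fluorine might turn the aryl ring out of conjugation as the diene develops, and that would push the 2-fluorophenyl barrier marginally upward. The forecaster expected the two barriers to be about the same, and it expected the 3-cyanophenyl barrier to lie very slightly below the other.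

Barriers are counted from the reactant at its lowest located minimum; unless something else is named they are given in electronic energy, in the gas phase, at ωB97M-V/def2-TZVP//B3LYP-D3(BJ)/def2-SVP. The blind forecast that the two barriers would come out about the same does not hold: the barrier in electronic energy above the reactant at its lowest located minimum at ωB97M-V/def2-TZVP//B3LYP-D3(BJ)/def2-SVP in the gas phase for the 2-fluorophenyl member, 38.7 kcal/mol, is higher than that for the 3-cyanophenyl member, 37.1 kcal/mol. As for the gap, the blind forecast of 0.5 kcal/mol for the gap between the two barriers in electronic energy above the reactant at its lowest located minimum at ωB97M-V/def2-TZVP//B3LYP-D3(BJ)/def2-SVP in the gas phase came out 1.1 kcal/mol too small. Put as one difference, the barrier in electronic energy above the reactant at its lowest located minimum at ωB97M-V/def2-TZVP//B3LYP-D3(BJ)/def2-SVP in the gas phase of the 2-fluorophenyl member lies 1.6 kcal/mol above that of the 3-cyanophenyl member.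

What, then, has to be known about each transition state? The bond orders are of Wiberg's kind, in the IAO basis and the charges are IAO charges, at B3LYP-D3(BJ)/def2-SVP. Where does each one sit on its path? The calculation answers for the pair: the transition state is central in both members.

The bond to ask about next is C1-C9, the one that breaks, along with the charges at its two ends. For that bond and those atoms, the two members are about the same in the share of its change in bond order that C1-C9 has made, the charge on C1 and the charge on C9, all at the transition state.

Where does the step end? Between the relaxed molecules, the reaction energy in electronic energy between the separate, relaxed molecules of the two sides at ωB97M-V/def2-TZVP//B3LYP-D3(BJ)/def2-SVP in the gas phase for the 3-cyanophenyl member, -4.8 kcal/mol, and that for the 2-fluorophenyl member, -3.9 kcal/mol, are about the same.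

One check remains: what do the two barriers look like at the level of the geometries themselves? There, the barrier in electronic energy above the reactant at its lowest located minimum at B3LYP-D3(BJ)/def2-SVP in the gas phase for the 3-cyanophenyl member, 35.4 kcal/mol, is lower than that for the 2-fluorophenyl member, 37.0 kcal/mol.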